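`C[CH:7]=[CH2:4].N[C:5]1([OH:3])C[CH2:8]1`

The forecaster's first thought was that this should be an ene-type reaction, with the ring bond C8-C5 expected to play the part that a double bond usually plays. The two reactants are `C[CH:7]=[CH2:4]` and `N[C:5]1([OH:3])C[CH2:8]1`, and the product is the open-chain amide `C[CH:7]([CH3:4])[CH2:8]C[C:5](N)=[O:3]`. Reading the drawings side by side, the changes are plain. C4-H3 forms and C7-C8 forms. O3-H3 breaks and C8-C5 breaks, which opens the three-membered ring. C5-O3 rises to a double bond, and C7-C4 drops to a single bond.

On the barrier, the forecaster reasoned that propene should be a poor taker of a proton and that the hydroxyl group should be a weak acid. It thought that openings of a single bond of this kind would usually be costly in the gas phase. Against that, the forecaster argued that the lone pairs on nitrogen and oxygen at C5 would push electrons into the ring bond and make C8 a nucleophile. It expected further help from the opening of the small ring and from the attraction between the two reactants. The guessed barrier was the balance of these thoughts.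

On the geometry, the forecaster expected a strongly downhill reaction, so that the carbon skeleton at the saddle point should still look like the reactant. The ring bond C8-C5 should then be stretched noticeably but not fully broken. The forecaster pictured the new carbon-carbon bond C7-C8 as still long, because it thought that the hydrogen transfer to C4 would be the more advanced of the two. From all this the forecaster judged that the transition state would be early.

The RGD1 data set gives the saddle point and the energies: electronic energies at B3LYP-D3/TZVP in the gas phase, each side as the set optimised it, each molecule on its own. Ours, on the set's geometries, are the bond orders (Wiberg, IAO basis) and the IAO charges, at B3LYP-D3(BJ)/def2-SVP. The set assigned the saddle point to this reaction with a trained classifier, and it reports no path followed from it at a DFT level.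

The reacting atoms O3, H3, C4, C7, C8 and C5 form a ring of six atoms at the saddle point. The ring bond of the cyclopropanol comes up for inspection now, and the optimised structure has C8-C5 measuring 2.01 Å at the transition state. On that distance, the forecast of 1.95 Å for C8-C5 came out 0.06 Å too short, which counts as a hit. Its bond order tells how much of it remains: the analysis gives a C8-C5 bond order of 0.43. The new carbon-carbon contact shows C7-C8 measuring 2.48 Å. The forecast of 2.30 Å for C7-C8 came out 0.18 Å too short. For the pair of carbon-carbon bonds, at the transition state, C8-C5 is further along than C7-C8.

The hydrogen sits between its two partners, with O3-H3 measuring 1.16 Å at the transition state and C4-H3 measuring 1.44 Å. For the two bonds being made, the bond order of C4-H3 at the transition state, 0.36, and that of C7-C8, 0.33, are about the same. For the two being given up, the bond order of O3-H3 at the transition state, 0.50, is larger than that of C8-C5, 0.43. The two bonds that only change their order stand at a C5-O3 bond order of 1.26 at the transition state and a C7-C4 bond order of 1.46.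

How far has each of the four come? For the bonds that form, C4-H3 has made 38% of its change in bond order, and C7-C8 has made 33% of its change in bond order. For the bonds that break, O3-H3 has made 43% of its change in bond order, and C8-C5 has made 56% of its change in bond order. Over the set, the four forming and breaking bonds have made 42% of their change in bond order on average. The spread among them is expressed by a synchronicity of 0.89 at the transition state. As for where the saddle point lies between the two sides, the blind forecast that the transition state would be early does not hold: the saddle point is central.

Now the energies. The amide comes out with a reaction energy of -61.7 kcal/mol. The back reaction faces a reverse barrier of 99.3 kcal/mol above the product. In the forward direction the calculation finds a barrier above the separate reactants that comes to 37.6 kcal/mol. On this height, the blind forecast of 38.0 kcal/mol for the barrier came out 0.4 kcal/mol too high, which counts as a hit.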